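`C1CC1/[CH:5]=[CH:1]\[CH2:6][O:3][CH:4]=[CH2:2]`

Student: In this rearrangement, what happens to the bonds along the path, and in what order?

Start with the ring of six atoms in which everything takes place. Going round it, you meet C2, C4, O3, C6, C1 and C5, and at the transition state these reacting atoms form a ring of chair shape. The reactant is `C1CC1/[CH:5]=[CH:1]\[CH2:6][O:3][CH:4]=[CH2:2]`. In it O3 links a vinyl group, made of C4 and C2, to an allyl unit, made of C6, C1 and C5, and C5 carries a cyclopropyl group. The product is `C1CC1[C@@H:5]([CH2:2][CH:4]=[O:3])[CH:1]=[CH2:6]`. The cyclopropyl group comes through as it was drawn.

Now read off the changes. C2-C5 forms. O3-C6 breaks. C4-O3 rises to a double bond, and that gives the aldehyde group of the product. C6-C1 rises to a double bond, which gives the new terminal alkene. C2-C4 drops to a single bond, and C1-C5 drops to a single bond. In the product C5 bears four different neighbours and is a stereocentre.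

The drawings leave three questions open. How high is the barrier? Where on the path does the transition state lie? Do C2-C5 and O3-C6 change together, or one after the other?

Two conventions are needed for the walk. For all that concerns energies, the level is B3LYP-D3(BJ)/def2-SVP in the gas phase and the energies are given in electronic energy, unless something else is named; a barrier is counted from the minimum at the reactant end of the path. For all that concerns the state of a bond, the bond orders are of Wiberg's kind, in the IAO basis.

We begin at the reactant end and look at two things: the gap between C2 and C5, and the link between O3 and C6. In the calculation, 3% into the stretch of the path in which the bonds change, the electronic energy at B3LYP-D3(BJ)/def2-SVP in the gas phase stands at 13.4 kcal/mol above the minimum at the reactant end of the path; C2-C5 is 2.72 Å long (bond order 0.04), O3-C6 is 1.51 Å long (0.86).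

The next thing to look for is the top of the path. As to its place, the transition state comes at 40% of the stretch of the path in which the bonds change. The top itself corresponds to a barrier of 26.7 kcal/mol in electronic energy above the minimum at the reactant end of the path at B3LYP-D3(BJ)/def2-SVP in the gas phase. A single-point energy on the same geometry leads to a barrier of 32.1 kcal/mol in electronic energy above the minimum at the reactant end of the path at ωB97M-V/def2-TZVP//B3LYP-D3(BJ)/def2-SVP in the gas phase.

Now the question of sequence. Each of the two bonds has a point at which its change has gone midway, and these two points can be set side by side. For the bond to oxygen, O3-C6 is half changed at 35% of the stretch of the path in which the bonds change. For the carbon-carbon bond, C2-C5 is half changed at 56% of that stretch. The computed bond orders settle the sequence: along the path C2-C5 lags behind O3-C6.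

What remains is the product end. Look again at the same two pairs of atoms, and at the energy relative to the start. There, 99% into the stretch of the path in which the bonds change, the electronic energy at B3LYP-D3(BJ)/def2-SVP in the gas phase stands at 2.6 kcal/mol below the minimum at the reactant end of the path; C2-C5 is 1.65 Å long (bond order 0.90), O3-C6 is 2.48 Å long (0.03).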